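The structures come first: `COC(=O)C[N:1]=[N+:8]=[N-:6].FC(F)C[C:3]#[CH:5]>>COC(=O)C[n:1]1[n:8][n:6][cH:5][c:3]1CC(F)F`. N1 is the azide nitrogen bonded to a methylene group, and that methylene group carries the ester group. N8 is the central azide nitrogen, and N6 is the terminal one. On the alkyne, C3 is the internal carbon; it bears a methylene group that leads to a carbon with two fluorines. C5 is the terminal alkyne carbon and keeps its hydrogen. Two bonds form, N1-C3 and N6-C5. The product holds a five-membered ring of three nitrogens and two carbons.

As drawn, from left to right, this step is a 1,3-dipolar cycloaddition of an azide to an alkyne.

How high is the barrier of this step? And what becomes of that number when the kind of energy, the level of theory and the medium change? To answer, a convention is needed: unless something else is named, an energy here is an electronic energy at ωB97M-V/def2-TZVP on geometries from B3LYP-D3(BJ)/def2-SVP in the gas phase and a barrier is counted from the separated molecules. On that convention, the saddle point stands at a 19.3 kcal/mol barrier above the separated molecules, in electronic energy at ωB97M-V/def2-TZVP//B3LYP-D3(BJ)/def2-SVP in the gas phase.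

Now the kind of energy. Zero-point energy is the vibrational energy that molecules keep even in their lowest vibrational state. With this term included, the calculation arrives at a 20.2 kcal/mol barrier above the separated molecules, in electronic energy with zero-point energy at ωB97M-V/def2-TZVP//B3LYP-D3(BJ)/def2-SVP in the gas phase.

Enthalpy is the following kind, and here the saddle point has a 19.8 kcal/mol barrier above the separated molecules, in enthalpy at ωB97M-V/def2-TZVP//B3LYP-D3(BJ)/def2-SVP in the gas phase.

Free energy comes next, with a 31.7 kcal/mol barrier above the separated molecules, in free energy (harmonic, 1 atm) at ωB97M-V/def2-TZVP//B3LYP-D3(BJ)/def2-SVP in the gas phase.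

The low modes can receive a separate treatment, and the computed value is then a 33.4 kcal/mol barrier above the separated molecules, in free energy (low modes after Grimme, 1 atm) at ωB97M-V/def2-TZVP//B3LYP-D3(BJ)/def2-SVP in the gas phase.

The standard state is the remaining choice. A change of standard state yields a 29.8 kcal/mol barrier above the separated molecules, in free energy (harmonic, 1 M) at ωB97M-V/def2-TZVP//B3LYP-D3(BJ)/def2-SVP in the gas phase, and the same change with the separate treatment of the low modes yields a 31.5 kcal/mol barrier above the separated molecules, in free energy (low modes after Grimme, 1 M) at ωB97M-V/def2-TZVP//B3LYP-D3(BJ)/def2-SVP in the gas phase.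

What happens when the structures stay and the level of theory changes? In the calculation, on the geometries optimised at B3LYP-D3(BJ)/def2-SVP, the saddle point's and those of the minima on both sides, the barrier in electronic energy above the separated molecules in the gas phase comes to 11.7 kcal/mol at B3LYP-D3(BJ)/def2-SVP, 17.2 kcal/mol at B3LYP-D3(BJ)/def2-TZVP, 19.4 kcal/mol at M06-2X/6-311+G(d,p), 21.5 kcal/mol at ωB97X-D/def2-TZVP and 19.3 kcal/mol at ωB97M-V/def2-TZVP.

The surrounding medium is the last setting to vary. For one continuum medium, going from the gas phase to a conductor-like polarizable continuum model of toluene at B3LYP-D3(BJ)/def2-SVP, in electronic energy, raises the barrier, counted from the separated molecules, by 1.7 kcal/mol. For the other, going from the gas phase to a conductor-like polarizable continuum model of acetonitrile at B3LYP-D3(BJ)/def2-SVP, in electronic energy, raises the barrier, counted from the separated molecules, by 3.1 kcal/mol.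

Where does the step lead? The path has a reaction energy of -70.3 kcal/mol between the minima at the two ends of the path, in electronic energy at ωB97M-V/def2-TZVP//B3LYP-D3(BJ)/def2-SVP in the gas phase.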